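`CCC(=O)/[CH:4]=[S+:5]/[O-:2].COC(=O)[C:7]#[C:9]C(F)(F)F`

Take the ring of five atoms in which the bonds change, C4, S5, O2, C7 and C9, and read it off the reaction as drawn: `CCC(=O)/[CH:4]=[S+:5]/[O-:2].COC(=O)[C:7]#[C:9]C(F)(F)F>>CCC(=O)[C@@H:4]1[S:5][O:2][C:7](C(=O)OC)=[C:9]1C(F)(F)F`. What do you see? C4 carries a hydrogen and a ketone group and is double-bonded to S5. S5 carries O2, and the formal charges sit on this pair: positive on S5, negative on O2. In the other molecule, C7 carries the ester group, C9 carries the trifluoromethyl group, and these two carbons share a triple bond. Two bonds form, C4-C9 and O2-C7, so the ring closes. C4-S5 drops to a single bond, and C7 and C9 end up joined by a double bond inside the ring.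

The step drawn here, read from left to right, is a 1,3-dipolar cycloaddition of a sulfine (a thiocarbonyl oxide) to an alkyne. This sulfine has two forms, and this step starts from the one with the larger group on carbon across from the oxygen; its barrier and reaction energy count from that form alone.

Now to our questions. How high is the barrier of this step? And when one saddle point comes with several numbers, what does each of them count? You need a convention before any number: energies are given in electronic energy at ωB97M-V/def2-TZVP//B3LYP-D3(BJ)/def2-SVP in the gas phase and a barrier is counted from the separated molecules, unless something else is named. On that convention, the calculation gives a barrier of 16.4 kcal/mol in electronic energy above the separated molecules at ωB97M-V/def2-TZVP//B3LYP-D3(BJ)/def2-SVP in the gas phase.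

Is that the barrier? It is one of them, so let us walk through the kinds of energy, beginning from the bare electronic energy. What does zero-point energy make of it? You now read a barrier of 17.2 kcal/mol in electronic energy with zero-point energy above the separated molecules at ωB97M-V/def2-TZVP//B3LYP-D3(BJ)/def2-SVP in the gas phase. And enthalpy? Here the step carries a barrier of 16.8 kcal/mol in enthalpy above the separated molecules at ωB97M-V/def2-TZVP//B3LYP-D3(BJ)/def2-SVP in the gas phase. Free energy comes next, and you read a barrier of 32.3 kcal/mol in free energy (harmonic, 1 atm) above the separated molecules at ωB97M-V/def2-TZVP//B3LYP-D3(BJ)/def2-SVP in the gas phase. Change the treatment of the low modes, and the step carries a barrier of 32.5 kcal/mol in free energy (low modes after Grimme, 1 atm) above the separated molecules at ωB97M-V/def2-TZVP//B3LYP-D3(BJ)/def2-SVP in the gas phase.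

What about the standard state? The standard state of a free energy for dissolved molecules is the fixed reference concentration at which each species is counted. Take the molar reference, and the harmonic treatment gives a barrier of 30.4 kcal/mol in free energy (harmonic, 1 M) above the separated molecules at ωB97M-V/def2-TZVP//B3LYP-D3(BJ)/def2-SVP in the gas phase. Keep that reference with the treatment of the low modes, and you arrive at a barrier of 30.6 kcal/mol in free energy (low modes after Grimme, 1 M) above the separated molecules at ωB97M-V/def2-TZVP//B3LYP-D3(BJ)/def2-SVP in the gas phase. Does the geometry's own level show a shift of this kind too? At B3LYP-D3(BJ)/def2-SVP in the gas phase, free energy (low modes after Grimme, 1 M) in place of electronic energy raises the barrier, counted from the separated molecules, by 14.2 kcal/mol.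

Now the level of theory. What do the different levels say about the same structures? Keeping the structures of the saddle point and of the minima on both sides as B3LYP-D3(BJ)/def2-SVP gave them, the barrier in electronic energy above the separated molecules in the gas phase is 5.5 kcal/mol at B3LYP-D3(BJ)/def2-SVP, 9.1 kcal/mol at M06-2X/6-31G(d), 13.7 kcal/mol at PBE0-D3(BJ)/def2-TZVP, 20.0 kcal/mol at ωB97X-D/def2-TZVP and 16.4 kcal/mol at ωB97M-V/def2-TZVP. Set each against the geometry's own level, one at a time. To begin, in electronic energy in the gas phase, the change from B3LYP-D3(BJ)/def2-SVP to M06-2X/6-31G(d)//B3LYP-D3(BJ)/def2-SVP raises the barrier, counted from the separated molecules, by 3.6 kcal/mol. Then, in electronic energy in the gas phase, the change from B3LYP-D3(BJ)/def2-SVP to PBE0-D3(BJ)/def2-TZVP//B3LYP-D3(BJ)/def2-SVP raises the barrier, counted from the separated molecules, by 8.2 kcal/mol. And for the third, in electronic energy in the gas phase, the change from B3LYP-D3(BJ)/def2-SVP to ωB97X-D/def2-TZVP//B3LYP-D3(BJ)/def2-SVP raises the barrier, counted from the separated molecules, by 14.5 kcal/mol.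

Where does the step lead? The path has a reaction energy of -56.6 kcal/mol in electronic energy between the minima at the two ends of the path at B3LYP-D3(BJ)/def2-SVP in the gas phase. The path has a reaction energy of -49.7 kcal/mol in electronic energy between the minima at the two ends of the path at ωB97M-V/def2-TZVP//B3LYP-D3(BJ)/def2-SVP in the gas phase.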